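What can be read off the drawings before any energy is asked for? One partner is `CO[C:6](C)=[C:4]=O`. Its C6 carries a methoxy group and a methyl group, and C6 is double-bonded to C4, which is in turn double-bonded to an oxygen atom. The other partner is `C[C:1]1=[CH:7]C1`, a three-membered ring. Its C1 bears a methyl group, while its C7 bears only a hydrogen atom. The product is `CO[C@@:6]1(C)[C:4](=O)[C@H:7]2C[C@@:1]12C`. To get there, C6-C1 forms and C4-C7 forms, so a four-membered ring is fused onto the three-membered one. C6-C4 drops to a single bond, and C7-C1 drops to a single bond.

What would one expect from that alone? The forecaster reasoned that C4 would be the electrophilic site of its molecule. It thought that C6 would turn nucleophilic only once C4 had begun to bond. The forecaster judged C7 to be the accessible ring carbon, so the opening contact should be that of C4 with C7. The link between C6 and C1 should come afterwards, since both carbons would end up fully substituted. The forecaster pictured a single, lopsided transition state, and it thought that the descent would pass through a charge-separated region ahead of ring closure. The forecaster argued that the methoxy group would steady positive character at C6 (probably a mistake, since in the usual picture C6 turns enolate-like and the positive character builds at C1), and that the small ring would be a willing partner. The climb should therefore cost little for a thermal reaction of this type. The forecaster also expected the transition state to come early on the path.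

Before any of this can be tested, two conventions have to be known. For the bonds, by bond order is meant the Wiberg bond order in the IAO basis, by charge the IAO charge. For the heights, energies are given in electronic energy at B3LYP-D3(BJ)/def2-SVP in the gas phase, unless something else is named, and a barrier is counted from the complex of the two partners.

Where do the four reacting atoms stand at the top of the climb? In the calculation, at 18% of the stretch of the path in which the bonds change the electronic energy at B3LYP-D3(BJ)/def2-SVP in the gas phase is 14.5 kcal/mol above the complex of the two partners, with C6-C1 at 3.02 Å (bond order 0.10), C4-C7 at 1.89 Å (0.43). Is that point the saddle itself? Yes: the transition state lies at 18% of the stretch of the path in which the bonds change. On its position, the blind forecast that the transition state would be early holds: judged by how far the bond changes have come, the transition state is early.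

How high is that top, stated as a barrier? The geometry's own level yields a 14.5 kcal/mol barrier in electronic energy above the complex of the two partners at B3LYP-D3(BJ)/def2-SVP in the gas phase. A second energy on the same geometry comes out as a 17.8 kcal/mol barrier in electronic energy above the complex of the two partners at ωB97M-V/def2-TZVP//B3LYP-D3(BJ)/def2-SVP in the gas phase. The blind forecast of 14.0 kcal/mol for the barrier in electronic energy above the complex of the two partners at B3LYP-D3(BJ)/def2-SVP in the gas phase came out 0.5 kcal/mol too low, which counts as a hit.

Which of the two new bonds has to be watched next? The sceptic wants a marker for each. For one, C4-C7 reaches half of its change at 20% of the stretch of the path in which the bonds change. For the other, C6-C1 reaches half of its change at 70% of that stretch. Turning to the sequence: the blind forecast that C4-C7 would change before C6-C1 along the path holds: along the path C4-C7 changes before C6-C1.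

Does anything rest between the two events, a minimum that would have to be found and characterised? As to the form of the path, the forecast that the path would run in two stages holds: the path runs in two stages through a single transition state, with no minimum between them.

What remains to be known is where the atoms and the energy stand once the ring is closed. At the product end of the computed path, at 100% of the stretch of the path in which the bonds change the electronic energy at B3LYP-D3(BJ)/def2-SVP in the gas phase is 28.8 kcal/mol below the complex of the two partners, with C6-C1 at 1.78 Å (bond order 0.81), C4-C7 at 1.47 Å (1.04).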